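Start with the bond that forms and the bond that breaks in this step: `[Pd+:4](<-[P:5](C(C)(C)C)(C(C)(C)C)C(C)(C)C)([c:2]1c(-c2ccccc2)nn(-c2scc(n2)C(O)=O)c1-c1ccccc1)<-[OH:3][B-:1](O)(O)[c:6]1ccc(cc1)F>>[Pd:4](<-[P:5](C(C)(C)C)(C(C)(C)C)C(C)(C)C)(<-[OH:3][B:1](O)O)([c:2]1c(nn(c1-c1ccccc1)-c1nc(cs1)C(=O)O)-c1ccccc1)[c:6]1ccc(F)cc1` The bond Pd4-C6 is completed, and C6-B1 is lost. The step is the transmetalation of an aryl boronate to palladium. Around palladium Pd4 the drawing shows the pyrazole carbon C2, whose ring bears two phenyl groups and a thiazole with a carboxylic acid, and the hydroxy oxygen O3. Pd4 carries tri-tert-butylphosphine through P5. Boron B1 holds O3, two further hydroxy groups and the para-fluorophenyl ring through C6; it carries the negative charge, and Pd4 carries the positive one. At the start C6 is bound to B1 and already reaches the fourth site on Pd4. OrbMol v2 (a neural network potential) produced both geometries and energies.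

The forecaster saw only the drawing and began from the cationic palladium and the negatively charged boronate held together through O3. It judged the ring of palladium, oxygen, boron and carbon preorganised, so that little reorganisation was needed before the electron-rich aryl group slid to the electrophilic metal. It reasoned that the tetrahedral boronate was a good donor and that the charge separation would be quenched in the gas phase as the aryl group moved, which pointed to a modest barrier. It kept a penalty in mind, as C6 had to finish opposite the strongly donating phosphine and the tert-butyl groups crowded the arriving fluoroaryl ring. For the saddle point it pictured C6 bridging palladium and boron, with the metal contact already short, given that it existed from the start, and with the bond to boron stretched only moderately, given that boron stayed pyramidal. For the end it weighed a strong metal-carbon bond and regained trigonal boron against two crowded aryl groups and a weakened oxygen donor, and it settled on a clearly exothermic step.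

Now the calculated path, taken in the order of the forecast. The potential aims to copy ωB97M-V/def2-TZVPD. Pd4-C6 is 2.36 Å before the step, 2.16 Å at the saddle point and 2.02 Å after the step. On the forming bond at the saddle point the forecaster offered 2.22 Å, which is 0.06 Å too long. C6-B1 passes from 1.65 Å before the step to 1.94 Å in the transition state. For the breaking bond at the transition state the guess stood at 1.85 Å, 0.09 Å too short. At the saddle point the four atoms on Pd4 pair off, C6 across from P5 and O3 across from C2. Before the step the angle Pd4-C6-B1 is 84°, at the transition state 78°. The angle P5-Pd4-C6 runs from 174° at the saddle point to 174° after the step. The remaining bonds on the ring and the metal complete the geometry. B1-O3 goes from 1.55 Å before the step to 1.48 Å at the transition state and to 1.40 Å after the step. Pd4-C2 goes from 1.98 Å before the step to 1.99 Å at the saddle and to 2.00 Å after the step. Before the step Pd4-P5 is 2.40 Å, at the transition state 2.46 Å, after the step 2.58 Å.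

The answer then turns to energy. Counting starts at the first minimum, in gas-phase electronic energy. The calculation gives a climb of 9.1 kcal/mol to the saddle point. The path was followed from a single starting conformer. For the barrier the forecast stood at 10.0 kcal/mol, 0.9 kcal/mol too high. The path also has a barrier of 15.4 kcal/mol for the way back. Counted from the start, the final form is 6.3 kcal/mol lower. On the end minus the start the forecaster offered -12.0 kcal/mol, which is 5.7 kcal/mol too low. The earlier and later steps of the cycle were not calculated.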